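The question is how high the barrier of the step `C[S:2]C.Clc1ccc([C:4](=[O:3])[O:8][OH:6])cc1>>C[S:2](C)=[O:6].Clc1ccc([C:4]([OH:3])=[O:8])cc1` stands and what its transition state looks like.

The forecaster thought of one connected movement on seeing the structures: the sulfur lone pair should attack O6 along the axis of the O6-O8 bond. The forecaster pictured that bond parting as O6 was pulled away and H6 sliding over to O3 to leave the neutral acid. It reasoned that H6 already lay close to O3 in the peracid, so the shift should cost little. That shift was expected to trail the motion of the heavy atoms and should stand only partly advanced at the saddle point. The forecaster judged the sulfur to be a soft and strongly nucleophilic centre open to attack. The forecaster argued that the chlorine on the ring should make the departing carboxyl fragment a better acceptor and should weaken the O6-O8 bond further. It expected a strongly exothermic step, since a new sulfur-oxygen bond and a carboxylic acid would replace a weak peroxide linkage. The forecaster concluded that these points should keep the barrier down. The transition state should resemble the reactants and should lie early on the path. The sulfur should still stand well off from O6 at that point, with the forming bond clearly longer than its final value. H6 should stay closer to O6 than to O3. The H6-O3 distance should be tightened from the free peracid but should stay short of a covalent bond.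

The step drawn here, read from left to right, is an oxidation of a sulfide or thiophene at sulfur by a peracid.

Partner A is `C[S:2]C`, which bears S2, and partner B is `[O:3]=[C:4]([O:8][OH:6])c1ccc(Cl)cc1`, which bears H6, O3, C4, O6 and O8.

On the drawing, S2-O6 forms and H6-O3 forms, while O6-H6 breaks and O6-O8 breaks. In the same step C4-O3 drops to a single bond and O8-C4 rises to a double bond.

The answer begins with the frontier orbitals. The calculation places the HOMO of partner A at -5.9 eV at B3LYP-D3(BJ)/def2-SVP and the LUMO of partner B at -2.1 eV at B3LYP-D3(BJ)/def2-SVP. The gap from the HOMO of partner A to the LUMO of partner B at B3LYP-D3(BJ)/def2-SVP, 3.8 eV, is smaller than the gap from the HOMO of partner B to the LUMO of partner A at B3LYP-D3(BJ)/def2-SVP, 8.6 eV.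

Energies come next, and barriers are counted from the complex of the two partners; unless something else is named they are given in electronic energy, in the gas phase, at ωB97X-D/def2-TZVP//B3LYP-D3(BJ)/def2-SVP. The path has a single stage. Across the whole step the calculation gives a -57.4 kcal/mol reaction energy in electronic energy between the minima at the two ends of the path at ωB97X-D/def2-TZVP//B3LYP-D3(BJ)/def2-SVP in the gas phase. The way to the products runs over a barrier in electronic energy above the complex of the two partners at ωB97X-D/def2-TZVP//B3LYP-D3(BJ)/def2-SVP in the gas phase that comes to 17.8 kcal/mol. The blind forecast of 12.0 kcal/mol for the barrier in electronic energy above the complex of the two partners at ωB97X-D/def2-TZVP//B3LYP-D3(BJ)/def2-SVP in the gas phase came out 5.8 kcal/mol too low.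

The geometry of the saddle point answers the second half of the question. This structure carries a single imaginary frequency of 307i cm-1. Of the stretching of the four forming and breaking bonds in the imaginary mode, S2-O6 makes up 53%, and of the stretching of the four forming and breaking bonds in the imaginary mode, O6-O8 makes up 45%.

The new bond to sulfur ends the path with S2-O6 at 1.53 Å at the product end of the path, against S2-O6 at 2.16 Å at the transition state. The forecast of 2.05 Å for S2-O6 came out 0.11 Å too short, which counts as a hit.

The bond that receives the proton ends the path with H6-O3 at 1.02 Å at the product end of the path, against H6-O3 at 1.68 Å at the transition state. The forecast of 1.45 Å for H6-O3 came out 0.23 Å too short. O6-H6 at the transition state, 1.00 Å, is shorter than H6-O3, 1.68 Å.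

The peroxide link starts with O6-O8 at 1.42 Å at the reactant end of the path and reaches O6-O8 at 1.81 Å at the transition state.

Charge and bond order complete the description, and charges are IAO charges and bond orders are Wiberg bond orders in the IAO basis, at B3LYP-D3(BJ)/def2-SVP. Between the two partners, partner A has given up 0.44 e of charge at the transition state, and partner B has taken up 0.44 e of charge at the transition state. On the atom under attack's partner, the calculation has S2 with a charge of 0.12 e at the reactant end of the path, then S2 with a charge of 0.43 e at the transition state. The departing end of the peroxide link carries O8 with a charge of -0.16 e at the reactant end of the path, then O8 with a charge of -0.35 e at the transition state.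

At the saddle point, the bond order of H6-O3 at the transition state, 0.13, is smaller than that of S2-O6, 0.44, and the bond order of O6-H6 at the transition state, 0.73, is larger than that of O6-O8, 0.52. The carboxyl carbon has O8-C4 with a bond order of 1.29 at the transition state and C4-O3 with a bond order of 1.57. As for the sequence, along the path S2-O6 changes before H6-O3, and along the path H6-O3 and O6-H6 change together.

Progress can be read bond by bond. S2-O6 stands at 37% of its change in bond order at the transition state, and O6-O8 stands at 47% of its change in bond order. H6-O3 stands at 15% of its change in bond order, and O6-H6 stands at 4% of its change in bond order. On average the four forming and breaking bonds stand at 26% of their change in bond order. The blind forecast that the transition state would be early holds: the transition state is early.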